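`C=[C:1]([OH:4])[C:7](C)=[C:9](C)C`

A ring of four atoms, C1, C7, C9 and O4, holds the changing bonds at the saddle point of this step: `C=[C:1]([OH:4])[C:7](C)=[C:9](C)C>>C=[C:1]=[C:7](C)[C:9](C)(C)[OH:4]`. A class here gathers steps in which the same bonds change; in this step a carbon-oxygen bond forms, a carbon-oxygen bond breaks, a carbon-carbon single bond becomes a double bond and a carbon-carbon double bond becomes a single bond; its fellow members are steps that start from one molecule, from two public data sets, recomputed here. The sorting looks at the changing bonds and at which of them share an atom, at nothing beyond in the molecule; the members hold up to 10 non-hydrogen atoms. The reactant and the product are isomers, with one molecule on each side of the arrow. The reactant is an open-chain dienol of seven carbon atoms and one oxygen atom, and its two carbon-carbon double bonds are conjugated through the C1-C7 single bond. C1 is the enol carbon: it bears the hydroxyl group, whose oxygen is O4, and a double bond to a terminal methylene carbon, and it is bonded to C7. C7 carries one methyl group and a double bond to C9. C9 carries two methyl groups and no hydrogen. C1 and C9 share C7 as a neighbour, and they are the two carbons that exchange O4. C9-O4 forms, C1-O4 breaks, C7-C9 drops to a single bond and C1-C7 rises to a double bond. The product is both an allene and a tertiary alcohol: C1 now bears two double bonds, one to the methylene carbon and one to C7, and C9 bears the hydroxyl group and its two methyl groups. Measured from the minimum at the reactant end of the path, the two barriers share one level, B3LYP-D3(BJ)/def2-SVP in the gas phase, which also gave geometries and harmonic frequencies; in this class one molecule passes through the saddle point. The zero-point energy is the vibrational energy left at absolute zero; the saddle point's share less the starting point's is added to the electronic barrier. A correction of -2.8 kcal/mol leads from this step's barrier of 72.2 kcal/mol in electronic energy to 69.4 kcal/mol with zero-point energy. 284 of this class's steps give a median correction of -2.5 kcal/mol; their middle four fifths span -3.2 kcal/mol to -1.6 kcal/mol; the step told here lies inside that range. The rule to carry over: electronic barrier less 2.5 kcal/mol gives the barrier with zero-point energy, within 0.9 kcal/mol for at least four in five counted steps. 72.2 kcal/mol less 2.5 kcal/mol leaves 69.7 kcal/mol; computed: 69.4 kcal/mol; the gap, 0.3 kcal/mol, lies inside the margin.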